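The forecaster could see the drawn structures, the list of bonds that change, the level, the medium and the question asked; it could see no number of the calculation. The reactant `O=[S:3]1(=O)[CH2:5][CH:8]=[CH:6][C@@H:1]1c1ccco1` is a five-membered cyclic sulfone. S3 carries two oxygens and is bonded to C5 and C1. C1 bears the furyl group, C6 and C8 share the double bond of the ring, and C5 is a methylene end. On the product side stand sulfur dioxide, `O=[S:3]=O`, and the diene `[CH2:5]=[CH:8]/[CH:6]=[CH:1]/c1ccco1`. C5-S3 and C1-S3 break. C5-C8 rises to a double bond, C6-C1 rises to a double bond and C8-C6 drops to a single bond.

The forecaster reasoned that the furyl group on C1 would conjugate with the forming C6-C1 double bond. It argued that this group should stabilise any partial radical or cationic character at C1 during the stretching of C1-S3. The forecaster expected C1-S3 to stretch further than C5-S3 at the transition state, because the furyl group should pay for the extra length. C5-S3 should stay close to where a parent ring without the furyl group would have it. The forecaster thought the parent ring would need vigorous heating. It reasoned that the furyl group should reduce that demand through the same stabilisation, and that the gas-phase free-energy treatment should add an entropic benefit at the transition state. The forecaster concluded that the transition state would sit centrally on the path, because both carbon-sulfur bonds should be substantially but not completely broken and sulfur should still interact with both ends of the chain.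

In the calculation, the path runs in one stage. At the methylene end the optimised structures have C5-S3 measuring 1.84 Å at the reactant end of the path and C5-S3 measuring 2.08 Å at the transition state. The forecast of 2.20 Å for C5-S3 was 0.12 Å too long, which counts as a hit. The end that bears the furyl group has C1-S3 measuring 1.90 Å at the reactant end of the path and C1-S3 measuring 2.45 Å at the transition state. The forecast of 2.50 Å for C1-S3 was 0.05 Å too long, which counts as a hit. Placed side by side at the saddle point, C1-S3 at the transition state, 2.45 Å, is longer than C5-S3, 2.08 Å.

The next question is how far each bond has changed. Bond orders are Wiberg bond orders in the IAO basis and charges are IAO charges, at B3LYP-D3(BJ)/def2-SVP. The two breaking bonds stand at C5-S3 with a bond order of 0.51 at the transition state and C1-S3 with a bond order of 0.27. Along the carbon chain the saddle point has C5-C8 with a bond order of 1.24, C6-C1 with a bond order of 1.28 and C8-C6 with a bond order of 1.60. The sulfur atom carries 1.88 e on S3 at the reactant end of the path and 1.54 e on S3 at the transition state. The methylene carbon carries -0.44 e on C5 at the reactant end of the path and -0.37 e on C5 at the transition state. In terms of progress, C5-S3 has covered 33% of the way to its product bond order, and C1-S3 has covered 61% of the way to its product bond order. At the transition state, C1-S3 is further along than C5-S3. The two breaking bonds have made 47% of their change in bond order on average at the transition state. On the place of the saddle point along the path, the blind forecast that the transition state would be central holds: the saddle point is central.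

The remaining question is the energy of the step. Energies are given in free energy (low modes after Grimme, 1 atm) at ωB97M-V/def2-TZVP//B3LYP-D3(BJ)/def2-SVP in the gas phase, unless something else is named, and a barrier is counted from the reactant at its lowest located minimum. Between the two sides of the reaction stands a -6.2 kcal/mol reaction energy in free energy (low modes after Grimme, 1 atm) between the separate, relaxed molecules of the two sides at ωB97M-V/def2-TZVP//B3LYP-D3(BJ)/def2-SVP in the gas phase. The medium comes next. Going from the gas phase to the SMD (solvation model based on density) continuum model of acetonitrile at B3LYP-D3(BJ)/def2-SVP, in electronic energy, moves the barrier, counted from the reactant at its lowest located minimum, by 0.4 kcal/mol, which counts as about the same. Going from the gas phase to the SMD (solvation model based on density) continuum model of toluene at B3LYP-D3(BJ)/def2-SVP, in electronic energy, moves the barrier, counted from the reactant at its lowest located minimum, by 0.0 kcal/mol, which counts as about the same. For the height of the climb, the barrier in free energy (low modes after Grimme, 1 atm) above the reactant at its lowest located minimum in the gas phase, always with the saddle point and the minima on both sides as optimised at B3LYP-D3(BJ)/def2-SVP, comes to 10.5 kcal/mol at B3LYP-D3(BJ)/def2-SVP, 21.8 kcal/mol at M06-2X/def2-TZVP, 16.9 kcal/mol at PBE0-D3(BJ)/def2-SVP, 23.3 kcal/mol at ωB97X-D/def2-TZVP and 24.8 kcal/mol at ωB97M-V/def2-TZVP. The blind forecast of 30.0 kcal/mol for the barrier in free energy (low modes after Grimme, 1 atm) above the reactant at its lowest located minimum at ωB97M-V/def2-TZVP//B3LYP-D3(BJ)/def2-SVP in the gas phase was 5.2 kcal/mol too high.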